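Start with the drawing: `COC(=O)C[N:7]=[N+:2]=[N-:8].FC(F)(F)OC[C:6]#[CH:4]>>COC(=O)C[n:7]1[n:2][n:8][c:6](COC(F)(F)F)[cH:4]1`. On the left, N7 carries a methylene group, and that methylene leads on to a methyl ester. N2 sits between N7 and N8, and N8 is the free end of the azide. On the right, C4 is the alkyne end that bears a hydrogen. C6 carries a methylene group, which is joined through an oxygen to the trifluoromethyl group. Partner A is `COC(=O)C[N:7]=[N+:2]=[N-:8]`, which bears N2, N7 and N8, and partner B is `[CH:4]#[C:6]COC(F)(F)F`, which bears C4 and C6. The step drawn here, read from left to right, is a 1,3-dipolar cycloaddition of an azide to an alkyne.

Two bonds have to form, N7-C4 and N8-C6, and that closes a ring. Counted round the drawn product, this ring holds N7, N2, N8, C6 and C4, five atoms in all. The ester group and the oxygen-bearing chain both stay outside it. For the bonds and atoms discussed below, charges are IAO charges and bond orders are Wiberg bond orders in the IAO basis, at B3LYP-D3(BJ)/def2-SVP.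

The forecaster reasoned that bending both partners would set the barrier. It thought the two substituents would do little to help because each stands one carbon away from the reacting part of its molecule. The forecaster argued that N8 would be the more electrophilic end of the azide. It expected N8 to engage C6 because the substituent on C6 should polarize the triple bond toward accepting there. It expected N7-C4 to lag and to be the longer of the two new bonds; N8-C6 should be the shorter and further along in bond order.

Now the optimised saddle point, which has lengths of 2.15 Å for N7-C4 and 2.24 Å for N8-C6 at the transition state. For scale, the path finishes with N7-C4 at 1.36 Å at the product end of the path and N8-C6 at 1.37 Å. The blind forecast of 2.25 Å for N7-C4 at the transition state proved 0.10 Å too long, which counts as a hit. For the second new bond, the forecast of 2.15 Å for N8-C6 proved 0.09 Å too short, which counts as a hit. Even so, the guess that N7-C4 would be the longer new bond does not hold: at the transition state it is the shorter.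

How far has each new bond come? The structure shows a bond order of 0.29 for N7-C4 and a bond order of 0.27 for N8-C6. In terms of progress, N7-C4 stands at 23% of its change in bond order, and N8-C6 stands at 20% of its change in bond order. Of the bonds already drawn, the calculation has a bond order of 1.44 for N7-N2, a bond order of 2.16 for N2-N8 and a bond order of 2.54 for C4-C6. Along the path the bonds change in one stage, and along the path N7-C4 and N8-C6 change together. The figure for the pair is a synchronicity of 0.93 at the transition state. As to the balance between the two new bonds, the blind forecast that N8-C6 would be further along than N7-C4 at the transition state does not hold: N7-C4 and N8-C6 are about equally far along at the transition state. This is an early transition state.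

Which partner gives electrons at this point? Partner A has given up 0.03 e of charge at the transition state, and partner B has taken up 0.03 e of charge at the transition state.

That leaves the price of the step. Here the level is ωB97M-V/def2-TZVP//B3LYP-D3(BJ)/def2-SVP in the gas phase, energies are told in free energy (harmonic, 1 M) and a barrier is measured from the complex of the two partners, save where something else is named. The calculation arrives at a 22.8 kcal/mol barrier at ωB97M-V/def2-TZVP//B3LYP-D3(BJ)/def2-SVP in the gas phase, in free energy (harmonic, 1 M), above the complex of the two partners. The blind forecast of 27.0 kcal/mol for the barrier in free energy (harmonic, 1 M) above the complex of the two partners at ωB97M-V/def2-TZVP//B3LYP-D3(BJ)/def2-SVP in the gas phase proved 4.2 kcal/mol too high.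

What does it cost to bend each partner into shape? The electronic distortion energy of partner A at B3LYP-D3(BJ)/def2-SVP in the gas phase, 16.8 kcal/mol, is larger than that of partner B, 7.2 kcal/mol. Bringing the bent partners into contact pays some of that back, and the 16.8 kcal/mol of electronic energy to distort partner A, the 7.2 kcal/mol of electronic energy to distort partner B and the electronic interaction energy of -12.7 kcal/mol between them add up to the barrier of 11.3 kcal/mol in electronic energy above the separated molecules at B3LYP-D3(BJ)/def2-SVP in the gas phase.

Where does the step end? Last comes a -66.2 kcal/mol reaction energy at ωB97M-V/def2-TZVP//B3LYP-D3(BJ)/def2-SVP in the gas phase, in free energy (harmonic, 1 M), between the minima at the two ends of the path.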